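Reading the drawing of `C[Si](C)(C)C[C@@H:7]1[C:6](C)=[C:4](C)[C:8]1=O>>C[Si](C)(C)C/[CH:7]=[C:6](\C)[C:4](C)=[C:8]=O`, the groups at the reacting carbons are a trimethylsilylmethyl group and one hydrogen on C7, one methyl group each on C6 and C4, and a carbonyl oxygen on C8.

The step drawn here, read from left to right, is an electrocyclic ring opening of a cyclobutenone to a vinylketene.

On the left stands a four-membered ring holding a ketone and one ring double bond, with the silicon attached through a methylene group outside the ring. On the right stands an open chain: a ketene unit joined directly to a carbon-carbon double bond, with no ring anywhere in the molecule. The one bond drawn as broken is C8-C7, the ring bond between the carbonyl carbon and the saturated carbon. No bond forms between atoms that were apart on the left. The other changes are changes of bond type along the same carbon chain: C4-C6 drops to a single bond, C8-C4 rises to a double bond, and C6-C7 rises to a double bond. C8 ends up as the central carbon of the ketene unit, and C4, with its methyl group, as the outer carbon of that unit. C7 is a drawn stereocentre on the left; on the right it is a trigonal alkene carbon and that stereocentre is gone. The C6-C7 double bond is drawn E: the trimethylsilylmethyl group lies across it from C4, cis to the methyl group on C6.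

The two reaction energies told here are taken between the reactant and the product, each at its lowest located minimum, as the product side's energy less the reactant side's; everything here is at B3LYP-D3(BJ)/def2-SVP in the gas phase, the geometries and harmonic frequencies too; throughout this class one molecule becomes another. For this step the calculation gives a reaction energy of 3.4 kcal/mol in electronic energy and of 3.0 kcal/mol with zero-point energy: its correction is -0.4 kcal/mol. Every vibration keeps some energy even at absolute zero, its zero-point energy; no molecule is gained or lost here, so the correction reflects stiffer or softer vibrations, not more or fewer of them. Whatever the class, over 14,077 computed steps in which one molecule becomes another, the largest with 26 non-hydrogen atoms, around a median of 0.0 kcal/mol, four in five of the corrections lie from -0.9 kcal/mol to +1.8 kcal/mol; so a step of no known class is estimated by its electronic reaction energy unchanged, with 1.8 kcal/mol as the margin. Among 919 counted steps of this class the median correction is -1.0 kcal/mol; -1.3 kcal/mol to -0.6 kcal/mol holds four in five; the step told here stands over that range. The class's rule gives a further step's reaction energy with zero-point energy as its electronic reaction energy less 1.0 kcal/mol, give or take 0.4 kcal/mol (how far that range reaches from its median); it is the correction's spread that the margin measures: how accurate the reaction energy is at this level is another matter. On this step the coarser rule adds nothing: 3.4 kcal/mol against 3.0 kcal/mol computed, 0.4 kcal/mol apart, inside the coarser rule's margin of 1.8 kcal/mol. By the class's median, 3.4 kcal/mol less 1.0 kcal/mol, the estimate for this step is 2.4 kcal/mol: a gap of 0.6 kcal/mol to the computed 3.0 kcal/mol, outside the class's margin of 0.4 kcal/mol; the nearer estimate is the coarser one.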